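`CC(C)(C)[N:4]=[N+:5]=[N-:1].C[C:8]#[C:6]Br>>CC(C)(C)[n:4]1[n:5][n:1][c:8](C)[c:6]1Br`

`C[Si](C)(C)[N:4]=[N+:5]=[N-:1].C[C:8]#[C:6]Br>>C[Si](C)(C)[n:4]1[n:5][n:1][c:8](C)[c:6]1Br`

Taken from left to right as drawn, the one reaction is a 1,3-dipolar cycloaddition of an azide to an alkyne and so is the other.

Same in both members: the alkyne on the left-hand side, with C6 carrying the bromine and C8 the methyl. Beside it stands an azide, a chain of three nitrogens, N4, N5 and N1, with a formal plus charge drawn on N5 and a formal minus charge on N1. So each left-hand side has two molecules. Each right-hand side has one: a neutral five-membered ring of three nitrogens and two carbons. The right-hand side has two bonds that the left-hand side lacks, N4-C6 and N1-C8, and these close the ring. No two atoms bonded on the left-hand side are unbonded on the right-hand side. What is gone is the drawn multiple bonding of three links: C6-C8 is a triple bond on the left and a ring bond on the right, and N4-N5 and N5-N1 are double bonds on the left and ring bonds on the right. The one changed group is the substituent on N4: tert-butyl in the tert-butyl member, attached through a carbon bearing three methyls, and trimethylsilyl in the trimethylsilyl member, attached through a silicon bearing three methyls. On both sides it sits directly on N4, an atom whose bonds change.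

One definition serves both members: right-hand side less left-hand side, taken between the separate, relaxed molecules of the two sides; neither kind of energy has structures of its own: structures and harmonic frequencies are those of B3LYP-D3(BJ)/def2-SVP; two reaction energies within 1.0 kcal/mol of each other are too close to call; otherwise the more negative one is named as the lower; the level B3LYP-D3(BJ)/def2-SVP and the gas phase are common to the four reaction energies; in the free energies the temperature is 298.15 K and each molecule is an ideal gas at 1 atm; where two molecules become one, the free motion of two is traded for vibration in one, and the entropy so lost puts the reaction energy in free energy above the electronic one.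

Taken in electronic energy, the reaction energy is -73.3 kcal/mol in the tert-butyl member's case and -69.2 kcal/mol in the trimethylsilyl member's: the tert-butyl member is lower in reaction energy by 4.1 kcal/mol.

In free energy, -55.9 kcal/mol is computed as the reaction energy of the tert-butyl member, -52.7 kcal/mol as that of the trimethylsilyl member; the two differ by 3.2 kcal/mol, with the tert-butyl member the lower.

Subtracting the tert-butyl member's reaction energy from the trimethylsilyl member's gives the energy of a formal exchange: the trimethylsilyl member's reaction forwards, the tert-butyl member's backwards.

The tert-butyl member's reaction energy shifts by +17.4 kcal/mol between electronic energy and free energy; the trimethylsilyl member's shifts by +16.5 kcal/mol; the difference was +4.1 kcal/mol and becomes +3.2 kcal/mol: a change of 0.9 kcal/mol.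

Within the class (420 counted pairs from 327 reactions), signs aside, the median is 18.2 kcal/mol for a reaction energy's shift and 0.4 kcal/mol for a difference's change, and 0.8 kcal/mol bounds the change in eight pairs out of ten; 264 pairs can be ranked in electronic energy, and in free energy the ranking is unchanged in 225, reversed in none and lost, as too close, in 39; that count includes this pair.

Looking ahead to the next pair of this class, the difference in free energy can be put equal to the one in electronic energy, a rule that is off by 0.8 kcal/mol or less eight times out of ten; the lower member stays the lower in 225 of 264 pairs that can be ranked; the 0.4 kcal/mol of a difference compares with 18.2 kcal/mol for a reaction energy on its own: at least double; whether the harmonic treatment is right in itself, these counts do not say.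

In this pair the difference changes by 0.9 kcal/mol, outside the rule's 0.8 kcal/mol; the tert-butyl member stays the lower member, in electronic energy and in free energy.

How often such an estimate holds was counted on some computed cases of the class; for further cases it may hold less often.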